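`[H]/N=[CH:3]\[CH2:9][CH2:5][CH:2]=O`

Notes to self on this fragmentation. Bonds to track: C2-C3 forms, C5-C2 breaks, C9-C3 breaks. The C5-C9 link, a single bond in the starting chain, rises to a double bond in the alkene that leaves.

The whole thing as drawn is `[H]/N=[CH:3]\[CH2:9][CH2:5][CH:2]=O>>[CH2:5]=[CH2:9].[H]/N=[CH:3]\[CH:2]=O`. The reactant `[H]/N=[CH:3]\[CH2:9][CH2:5][CH:2]=O` is an open chain. C3 is the imine carbon and C2 is the aldehyde carbon. Between them sit the two methylene carbons, C9 attached to C3 and C5 attached to C2. The products are `[CH2:5]=[CH2:9]`, made of C5 and C9, and `[H]/N=[CH:3]\[CH:2]=O`, in which C3 and C2 are now direct neighbours. So the two-carbon bridge is cut out and the two ends of the chain are joined to each other. The nitrogen, the oxygen and their double bonds to carbon are drawn the same on both sides, so I leave them alone. The four atoms C2, C3, C9 and C5 are the ones that react, and at the transition state they form a ring of four atoms.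

Questions I want settled while walking along the path. Where do the atoms stand, and what is the energy, at the start of the stretch in which the bonds change? Do the two breaking bonds go together or one after the other? Where on that stretch does the transition state lie, and how high is it? Does the path have one stage or several? What do the fragments look like at the end of the stretch?

Two conventions, so I do not mix things up when rereading. On energies: what follows is electronic energy at B3LYP-D3(BJ)/def2-SVP in the gas phase wherever nothing else is named, with each barrier counted from the minimum at the reactant end of the path. On bonding: by bond order is meant the Wiberg bond order in the IAO basis.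

Start of the stretch. The things to look at are the distance between the two chain ends C2 and C3 and the two bonds that hold the bridge. In the calculation, at 1% of the stretch of the path in which the bonds change the electronic energy at B3LYP-D3(BJ)/def2-SVP in the gas phase is 30.8 kcal/mol above the minimum at the reactant end of the path, with C2-C3 at 2.34 Å (bond order 0.04), C5-C2 at 1.50 Å (0.99), C9-C3 at 1.71 Å (0.90).

Next, the sequence of the two cleavages. The optimised path shows that along the path C9-C3 changes before C5-C2. On the shape of the profile, the path has a single stage.

Then the top. As for its location, the transition state lies at 54% of the stretch of the path in which the bonds change. The height of the saddle point comes out as an 83.2 kcal/mol barrier in electronic energy above the minimum at the reactant end of the path at B3LYP-D3(BJ)/def2-SVP in the gas phase. A single-point check on the same geometries gives an 84.1 kcal/mol barrier in electronic energy above the minimum at the reactant end of the path at ωB97M-V/def2-TZVP//B3LYP-D3(BJ)/def2-SVP in the gas phase.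

Last stop, the product end. Here the thing to check is whether C2 and C3 sit at a bonding distance and where the two bridge carbons stand relative to their old partners. For this end the computed path says that at 100% of the stretch of the path in which the bonds change the electronic energy at B3LYP-D3(BJ)/def2-SVP in the gas phase is 44.2 kcal/mol above the minimum at the reactant end of the path, with C2-C3 at 1.52 Å (bond order 0.95), C5-C2 at 2.29 Å (0.10), C9-C3 at 2.52 Å (0.03).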